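Let us start with what is drawn on the board: `O=C(C[S:1][O:4][CH2:7][C:2]#[CH:3])C(F)(F)F>>O=C(C[S@:1]([CH:3]=[C:2]=[CH2:7])=[O:4])C(F)(F)F`. S1 carries O4 on one side. On the other side it carries a methylene group that leads to a ketone bearing the trifluoromethyl group. O4 is bonded to the methylene carbon C7, C7 is bonded to C2, and C2 is joined by a triple bond to C3, the alkyne end, which carries a hydrogen.

As drawn, from left to right, this step is a [2,3]-sigmatropic rearrangement of a propargylic sulfenate to an allenyl sulfoxide.

Comparing the two sides, we see that the new bond C3-S1 forms and C7-O4 breaks. At the transition state the reacting atoms form a ring of five atoms: S1, O4, C7, C2 and C3.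

What should this step cost, and what should it return? The forecaster reasoned that the weak sulfur-oxygen single bond would become the strong double bond of a sulfoxide. It expected a penalty for turning the alkyne into an allene, and it expected the gain at sulfur to outweigh that penalty. The forecaster thought that the trifluoromethyl ketone would lower the electron density on S1 and slightly raise the barrier. The forecaster judged the transition state to be fairly ordered. From these structures the whole step should be clearly downhill.

Now we need an energy scale, and we fix it here: the level is ωB97M-V/def2-TZVP//B3LYP-D3(BJ)/def2-SVP in the gas phase and the energies are given in electronic energy, unless something else is named; a barrier is counted from the reactant at its lowest located minimum. For the saddle point, the calculation arrives at a barrier in electronic energy above the reactant at its lowest located minimum at ωB97M-V/def2-TZVP//B3LYP-D3(BJ)/def2-SVP in the gas phase that comes to 24.3 kcal/mol. On the height of the climb, the blind forecast of 22.0 kcal/mol for the barrier in electronic energy above the reactant at its lowest located minimum at ωB97M-V/def2-TZVP//B3LYP-D3(BJ)/def2-SVP in the gas phase came out 2.3 kcal/mol too low.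

Let us walk through the kinds of energy, beginning from that bare electronic value. With the zero-point energy included, we have a barrier in electronic energy with zero-point energy above the reactant at its lowest located minimum at ωB97M-V/def2-TZVP//B3LYP-D3(BJ)/def2-SVP in the gas phase that comes to 23.0 kcal/mol. The enthalpy of activation is the enthalpy difference between the saddle point and the reactant, which adds thermal energy and the pressure-volume term to the electronic and zero-point energies. On our board that becomes a barrier in enthalpy above the reactant at its lowest located minimum at ωB97M-V/def2-TZVP//B3LYP-D3(BJ)/def2-SVP in the gas phase that comes to 22.6 kcal/mol. Free energy comes next, and we write a barrier in free energy (harmonic, 1 atm) above the reactant at its lowest located minimum at ωB97M-V/def2-TZVP//B3LYP-D3(BJ)/def2-SVP in the gas phase that comes to 23.9 kcal/mol. Treating the low modes separately, we get a barrier in free energy (low modes after Grimme, 1 atm) above the reactant at its lowest located minimum at ωB97M-V/def2-TZVP//B3LYP-D3(BJ)/def2-SVP in the gas phase that comes to 23.6 kcal/mol. Changing the standard state as well leaves us with a barrier in free energy (low modes after Grimme, 1 M) above the reactant at its lowest located minimum at ωB97M-V/def2-TZVP//B3LYP-D3(BJ)/def2-SVP in the gas phase that comes to 23.6 kcal/mol.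

From where do we count? So far every barrier has stood on the reactant at its lowest located minimum. The minimum at the reactant end of the path is a starting point of its own. Counting from it, we write a barrier in electronic energy above the minimum at the reactant end of the path at ωB97M-V/def2-TZVP//B3LYP-D3(BJ)/def2-SVP in the gas phase that comes to 23.1 kcal/mol.

Where does the step lead? The path has a reaction energy in electronic energy between the minima at the two ends of the path at ωB97M-V/def2-TZVP//B3LYP-D3(BJ)/def2-SVP in the gas phase that comes to -2.0 kcal/mol. We also note a reaction energy in electronic energy between the minima at the two ends of the path at B3LYP-D3(BJ)/def2-SVP in the gas phase that comes to 5.0 kcal/mol. The step comes with a reaction energy in electronic energy between the separate, relaxed molecules of the two sides at ωB97M-V/def2-TZVP//B3LYP-D3(BJ)/def2-SVP in the gas phase that comes to -1.3 kcal/mol. As for the overall energy balance, the blind forecast of -17.0 kcal/mol for the reaction energy in electronic energy between the separate, relaxed molecules of the two sides at ωB97M-V/def2-TZVP//B3LYP-D3(BJ)/def2-SVP in the gas phase came out 15.7 kcal/mol too low.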